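A: The bonds to make and break stand in `Fc1cccc([C:1](/[CH:6]=[CH:3]\[CH3:2])=[O:4])c1>>Fc1cccc(/[C:1](=[CH:6]/[CH:3]=[CH2:2])[OH:4])c1`: H2-O4 forms and H2-C2 breaks.

As drawn, from left to right, this step is a [1,5] sigmatropic shift of hydrogen from a methyl group, cis to the carbonyl group, to the oxygen of an enone or enal, giving a dienol.

B: What has to happen to the atoms between C2 and O4?

A: Read along the chain. C2 is the methyl carbon on C3, C3 is doubly bonded to C6, C6 is joined to C1, and C1 carries O4 and the ring bearing fluorine. C2-C3 rises to a double bond and C3-C6 drops to a single bond. C6-C1 rises to a double bond and C1-O4 drops to a single bond.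

B: Where do the geometries come from?

A: The saddle point and the minima on both sides were optimised at B3LYP-D3(BJ)/def2-SVP. Every other level here is a single point on those geometries.

B: Then two questions are open. How high is the barrier at each level, and how far does each one stand from the barrier at the level of the geometries?

A: Unless the sentence names something else, read every energy as electronic energy at B3LYP-D3(BJ)/def2-SVP in the gas phase and every barrier as measured from the reactant at its lowest located minimum. The calculation arrives at a 27.3 kcal/mol barrier above the reactant at its lowest located minimum, in electronic energy at B3LYP-D3(BJ)/def2-SVP in the gas phase.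

B: And the single points, taken name by name?

A: The first of them brings a 28.5 kcal/mol barrier above the reactant at its lowest located minimum, in electronic energy at B3LYP-D3(BJ)/def2-TZVP//B3LYP-D3(BJ)/def2-SVP in the gas phase. Then comes a 26.2 kcal/mol barrier above the reactant at its lowest located minimum, in electronic energy at PBE0-D3(BJ)/def2-TZVP//B3LYP-D3(BJ)/def2-SVP in the gas phase.

B: What stands behind those two?

A: Next is a 32.2 kcal/mol barrier above the reactant at its lowest located minimum, in electronic energy at M06-2X/6-31G(d)//B3LYP-D3(BJ)/def2-SVP in the gas phase. The last two levels share one functional and differ in basis set. They give a 29.7 kcal/mol barrier above the reactant at its lowest located minimum, in electronic energy at ωB97X-D/def2-SVP//B3LYP-D3(BJ)/def2-SVP in the gas phase and a 31.0 kcal/mol barrier above the reactant at its lowest located minimum, in electronic energy at ωB97X-D/6-311+G(d,p)//B3LYP-D3(BJ)/def2-SVP in the gas phase.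

B: Now the reaction energies, with the levels in the same order. What separates the two ends of the path?

A: The opening pair is a reaction energy that comes to 9.6 kcal/mol between the reactant and the product, each at its lowest located minimum, in electronic energy at B3LYP-D3(BJ)/def2-SVP in the gas phase and a reaction energy that comes to 8.5 kcal/mol between the reactant and the product, each at its lowest located minimum, in electronic energy at B3LYP-D3(BJ)/def2-TZVP//B3LYP-D3(BJ)/def2-SVP in the gas phase. The middle pair is a reaction energy that comes to 7.9 kcal/mol between the reactant and the product, each at its lowest located minimum, in electronic energy at PBE0-D3(BJ)/def2-TZVP//B3LYP-D3(BJ)/def2-SVP in the gas phase and a reaction energy that comes to 12.7 kcal/mol between the reactant and the product, each at its lowest located minimum, in electronic energy at M06-2X/6-31G(d)//B3LYP-D3(BJ)/def2-SVP in the gas phase. The closing pair is a reaction energy that comes to 11.1 kcal/mol between the reactant and the product, each at its lowest located minimum, in electronic energy at ωB97X-D/def2-SVP//B3LYP-D3(BJ)/def2-SVP in the gas phase and a reaction energy that comes to 10.4 kcal/mol between the reactant and the product, each at its lowest located minimum, in electronic energy at ωB97X-D/6-311+G(d,p)//B3LYP-D3(BJ)/def2-SVP in the gas phase.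

B: Back to the barrier, then. Level by level, which way does each single point shift it, and by how much?

A: For the first single point, from B3LYP-D3(BJ)/def2-SVP to B3LYP-D3(BJ)/def2-TZVP//B3LYP-D3(BJ)/def2-SVP the barrier, counted from the reactant at its lowest located minimum, rises by 1.2 kcal/mol; both barriers are in electronic energy in the gas phase. For the second, from B3LYP-D3(BJ)/def2-SVP to PBE0-D3(BJ)/def2-TZVP//B3LYP-D3(BJ)/def2-SVP the barrier, counted from the reactant at its lowest located minimum, falls by 1.1 kcal/mol; both barriers are in electronic energy in the gas phase.

B: And the other three?

A: Third in line, from B3LYP-D3(BJ)/def2-SVP to M06-2X/6-31G(d)//B3LYP-D3(BJ)/def2-SVP the barrier, counted from the reactant at its lowest located minimum, rises by 4.9 kcal/mol; both barriers are in electronic energy in the gas phase. Fourth, from B3LYP-D3(BJ)/def2-SVP to ωB97X-D/def2-SVP//B3LYP-D3(BJ)/def2-SVP the barrier, counted from the reactant at its lowest located minimum, rises by 2.4 kcal/mol; both barriers are in electronic energy in the gas phase. Fifth and last, from B3LYP-D3(BJ)/def2-SVP to ωB97X-D/6-311+G(d,p)//B3LYP-D3(BJ)/def2-SVP the barrier, counted from the reactant at its lowest located minimum, rises by 3.7 kcal/mol; both barriers are in electronic energy in the gas phase.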